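Note to self on this pair. Read the two bicyclic lactones off the drawing before anything else. Trifluoromethyl member: `C[C@@:11]12[CH:10]=[CH:8][C@@H:9]([O:1][C:5]1=O)[CH:4]=[C:6]2C(F)(F)F`. Methoxy member: `CO[C:6]1=[CH:4][C@@H:9]2[CH:8]=[CH:10][C@@:11]1(C)[C:5](=O)[O:1]2`. In each, the carbonyl carbon C5 is bonded to the ring oxygen O1 and to the bridgehead C11, and C11 carries a methyl group. O1 is bonded to the other bridgehead, C9. Two alkene bridges join C9 and C11: C8 and C10 in one, C4 and C6 in the other. The varied group stands on C6, the alkene carbon bonded to C11. As drawn, C6 neither gains nor loses a bond, but it is next to C11, which loses one.

The step for the trifluoromethyl member, as drawn: `C[C@@:11]12[CH:10]=[CH:8][C@@H:9]([O:1][C:5]1=O)[CH:4]=[C:6]2C(F)(F)F>>C[c:11]1[cH:10][cH:8][cH:9][cH:4][c:6]1C(F)(F)F.O=[C:5]=[O:1]`. The methoxy member does the same thing with its own group on C6. C11-C5 breaks and C9-O1 breaks, carbon dioxide leaves with C5 and O1, and the remaining carbons end up as a benzene ring bearing the methyl group and the varied group on neighbouring carbons.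

What should a group on C6 do to this? The forecaster reasoned that oxygen would pull density toward the departing carbon dioxide and that C9 would take on partial positive character in the transition state. A group on C6 should then speak to C9 through C4, by way of the C4-C6 double bond. A methoxy group was thought to push density into that double bond and on to C9. That should ease the loss of C9-O1. A trifluoromethyl group should do the opposite and resist positive character at C9. The forecaster concluded that the methoxy member would have the lower barrier and guessed a size for the gap.

What follows is electronic energy at ωB97M-V/def2-TZVP on geometries from B3LYP-D3(BJ)/def2-SVP in the gas phase wherever nothing else is named, with each barrier counted from the reactant at its lowest located minimum. The blind forecast that the methoxy member would have the lower barrier holds: the barrier in electronic energy above the reactant at its lowest located minimum at ωB97M-V/def2-TZVP//B3LYP-D3(BJ)/def2-SVP in the gas phase for the methoxy member, 17.2 kcal/mol, is lower than that for the trifluoromethyl member, 20.1 kcal/mol. On the size of the gap, the blind forecast of 2.5 kcal/mol for the gap by which the methoxy member would lie below the other, both barriers taken in electronic energy above the reactant at its lowest located minimum at ωB97M-V/def2-TZVP//B3LYP-D3(BJ)/def2-SVP in the gas phase, came out 0.4 kcal/mol too small, which counts as a hit. The barrier in electronic energy above the reactant at its lowest located minimum at ωB97M-V/def2-TZVP//B3LYP-D3(BJ)/def2-SVP in the gas phase of the methoxy member lies 2.9 kcal/mol below that of the trifluoromethyl member.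

Now the transition states, one bond at a time. C11 is the atom beside the varied group. The breaking bond there is C11-C5. C11-C5 at the transition state of the methoxy member, 1.75 Å, is shorter than that bond at the transition state of the trifluoromethyl member, 1.80 Å. The other breaking bond is C9-O1, at the other bridgehead. The optimised structures have a C9-O1 distance of 1.89 Å at the transition state of the trifluoromethyl member and a C9-O1 distance of 1.92 Å at the transition state of the methoxy member.

By bond order is meant the Wiberg bond order in the IAO basis, at B3LYP-D3(BJ)/def2-SVP. With that measure, how far have the two bonds come? The mean share of their change in bond order that the two breaking bonds have made at the transition state of the trifluoromethyl member, 40%, and that at the transition state of the methoxy member, 37%, are about the same. Taking each member on its own, C9-O1 is further along than C11-C5 at the transition state of the trifluoromethyl member, and at the transition state of the methoxy member, C9-O1 is further along than C11-C5. For the position on the path, the transition state is early in both members. How evenly do the two bonds change? The synchronicity at the transition state of the trifluoromethyl member, 0.81, is larger than that at the transition state of the methoxy member, 0.68.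

Where does the step end, with the benzene ring and carbon dioxide apart? The reaction energy in electronic energy between the separate, relaxed molecules of the two sides at ωB97M-V/def2-TZVP//B3LYP-D3(BJ)/def2-SVP in the gas phase for the methoxy member, -41.8 kcal/mol, is higher than that for the trifluoromethyl member, -44.8 kcal/mol. Last, for the level that gave the geometries, the barrier in electronic energy above the reactant at its lowest located minimum at B3LYP-D3(BJ)/def2-SVP in the gas phase for the trifluoromethyl member, 14.9 kcal/mol, is higher than that for the methoxy member, 12.4 kcal/mol.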